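All the forecaster saw was the drawing of the two molecules, the bonds that change and the question asked; it saw no energy, no distance and no charge from any calculation. The step on the page is `CC(=O)C[S:9]CC(C)=O.C[C:2](=[O:4])[O:1][OH:3]>>CC(=O)C[S:9](CC(C)=O)=[O:3].C[C:2]([OH:4])=[O:1]`. The step drawn here, read from left to right, is an oxidation of a sulfide or thiophene at sulfur by a peracid. The barrier is computed for the neutral sulfide and the neutral peracid in the gas phase, so it gives no rate, and this step alone does not show how a sulfide compares with its sulfoxide. Partner A is `CC(=O)C[S:9]CC(C)=O`, which bears S9, and partner B is `C[C:2](=[O:4])[O:1][OH:3]`, which bears O1, C2, O3, O4 and H3.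

Read partner A from the middle out: S9 stands between two methylene carbons, and each of these carries a ketone carbonyl. In partner B, H3 sits on O3, O3 is joined to O1, O1 is joined to C2, and C2 carries O4 as its carbonyl oxygen along with a methyl group. Comparing the two sides of the drawing, two bonds form, S9-O3 and H3-O4, and two break, O3-H3 and O3-O1. The drawing gives neither the height of the climb nor the distances at its top, and those have to be reasoned out from the structures.

The forecaster pictured the lone pair on S9 attacking O3, with O3-O1 breaking and H3 moving over to O4. It reasoned that sulfur is a soft nucleophile and that swapping a weak peroxide bond for a strong sulfur-oxygen bond should make such a transfer easy. The two ketone carbonyls were thought to pull electron density away from S9 through the methylene carbons. The forecaster concluded that the sulfur lone pair would be less available than in a simple dialkyl sulfide, and it judged that the barrier should stand raised over that of an unactivated sulfide. The forecaster reasoned that a strongly downhill step should pass its transition state early. At that point O3-O1 should be stretched yet unbroken, and S9-O3 should still be long. H3 should remain on O3 at that point, and the forecaster expected H3 to reach O4 only as a contact that would shorten to a full bond once the peroxide bond had given way.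

Now the calculation, and the energy comes first. The level is ωB97M-V/def2-TZVP//B3LYP-D3(BJ)/def2-SVP in the gas phase, the energies are given in electronic energy and a barrier is counted from the separated molecules, unless something else is named. Across the whole step there is a reaction energy of -43.7 kcal/mol between the separate, relaxed molecules of the two sides, in electronic energy at ωB97M-V/def2-TZVP//B3LYP-D3(BJ)/def2-SVP in the gas phase. Between the two ends stands a 14.9 kcal/mol barrier above the separated molecules, in electronic energy at ωB97M-V/def2-TZVP//B3LYP-D3(BJ)/def2-SVP in the gas phase. The blind forecast of 16.0 kcal/mol for the barrier in electronic energy above the separated molecules at ωB97M-V/def2-TZVP//B3LYP-D3(BJ)/def2-SVP in the gas phase proved 1.1 kcal/mol too high, which counts as a hit.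

Next, the frontier orbitals. Partner A has the HOMO of partner A at -6.3 eV at B3LYP-D3(BJ)/def2-SVP, and partner B has the LUMO of partner B at -0.4 eV at B3LYP-D3(BJ)/def2-SVP. Going the other way, partner B has the HOMO of partner B at -7.8 eV at B3LYP-D3(BJ)/def2-SVP, and partner A has the LUMO of partner A at -1.0 eV at B3LYP-D3(BJ)/def2-SVP. The gap from the HOMO of partner B to the LUMO of partner A at B3LYP-D3(BJ)/def2-SVP, 6.8 eV, is larger than the gap from the HOMO of partner A to the LUMO of partner B at B3LYP-D3(BJ)/def2-SVP, 5.9 eV.

Then the geometry, bond by bond. For the peroxide bond the optimised structures have O3-O1 measuring 1.43 Å at the reactant end of the path and O3-O1 measuring 1.82 Å at the transition state. The forecast of 1.90 Å for O3-O1 proved 0.08 Å too long, which counts as a hit. Next comes the oxygen-hydrogen bond being made, with H3-O4 measuring 1.01 Å at the product end of the path and H3-O4 measuring 1.67 Å at the transition state. The forecast of 1.60 Å for H3-O4 proved 0.07 Å too short, which counts as a hit. The sulfur-oxygen bond being made has S9-O3 measuring 2.17 Å and S9-O3 measuring 1.53 Å at the product end of the path. The oxygen-hydrogen bond on O3 has O3-H3 measuring 0.99 Å at the reactant end of the path and O3-H3 measuring 1.01 Å at the transition state.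

The charges are IAO charges and the bond orders are of Wiberg's kind, in the IAO basis, at B3LYP-D3(BJ)/def2-SVP. The bond order of S9-O3 at the transition state, 0.44, is larger than that of H3-O4, 0.14, and the bond order of O3-O1 at the transition state, 0.51, is smaller than that of O3-H3, 0.72. On C2 the computed structure carries a bond order of 1.30 for O1-C2 at the transition state and a bond order of 1.61 for C2-O4.

Which way has charge moved by then? Partner A has given up 0.43 e of charge at the transition state, and partner B has taken up 0.43 e of charge at the transition state. On the sulfur side the calculation has S9 with a charge of 0.14 e at the reactant end of the path and S9 with a charge of 0.44 e at the transition state. The acid end shows O1 with a charge of -0.16 e at the reactant end of the path and O1 with a charge of -0.35 e at the transition state.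

The path runs in one stage. As for the sequence, along the path O3-H3 lags behind O3-O1, and along the path H3-O4 and O3-H3 change together.

How far along is each changing bond at the top of the climb? O3-O1 stands at 47% of its change in bond order at the transition state, and S9-O3 stands at 36% of its change in bond order. H3-O4 stands at 15% of its change in bond order, and O3-H3 stands at 6% of its change in bond order. On average the four forming and breaking bonds stand at 26% of their change in bond order. The blind forecast that the transition state would be early holds: the transition state is early.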